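Start with what sits on the atoms that will react. In `C[C:5](C)=[S+:8][O-:4]` the carbon C5 carries two methyl groups and a double bond to S8, and S8 carries the oxygen O4. S8 has a formal plus charge and O4 a formal minus charge. In `N#C[C:3]#[C:1]C#N` the carbons C1 and C3 are joined by a triple bond, and each carries one cyano group. The step as drawn is `C[C:5](C)=[S+:8][O-:4].N#C[C:3]#[C:1]C#N>>C[C:5]1(C)[S:8][O:4][C:1](C#N)=[C:3]1C#N`

The step drawn here, read from left to right, is a 1,3-dipolar cycloaddition of a sulfine (a thiocarbonyl oxide) to an alkyne.

C5-C3 and O4-C1 are the new bonds. C5-S8 is double on the left and single on the right, and C3-C1 is triple on the left and double on the right. The product holds a five-membered ring of C5, S8, O4, C1 and C3.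

The forecaster reasoned that the two methyl groups would raise the filled orbital of the sulfine. It reasoned that the two cyano groups would lower the empty orbital of the alkyne very strongly. That pairing should leave a small energy gap. A small gap should give a low-lying transition state and a low barrier. For the overall energy, the forecaster reasoned that a weak carbon-sulfur pi bond and one alkyne pi bond would be traded for two new sigma bonds. It expected the weak sulfur-oxygen bond of the new ring to take some of that back. The step should still be strongly downhill.

Now for the numbers. For what comes, barriers are counted from the separated molecules; unless something else is named they are given in electronic energy, in the gas phase, at ωB97M-V/def2-TZVP//B3LYP-D3(BJ)/def2-SVP. The calculation puts this step at a barrier in electronic energy above the separated molecules at ωB97M-V/def2-TZVP//B3LYP-D3(BJ)/def2-SVP in the gas phase that comes to 16.3 kcal/mol. On the height of the climb, the blind forecast of 9.0 kcal/mol for the barrier in electronic energy above the separated molecules at ωB97M-V/def2-TZVP//B3LYP-D3(BJ)/def2-SVP in the gas phase was 7.3 kcal/mol too low.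

A chemist reading such a result has to ask which kind of energy is being quoted. Next comes a barrier in electronic energy with zero-point energy above the separated molecules at ωB97M-V/def2-TZVP//B3LYP-D3(BJ)/def2-SVP in the gas phase that comes to 17.0 kcal/mol. Going from electronic energy to electronic energy with zero-point energy at B3LYP-D3(BJ)/def2-SVP in the gas phase moves the barrier, counted from the separated molecules, by 0.7 kcal/mol, which counts as about the same.

The enthalpy of activation is the heat content of the saddle point minus that of the separated molecules, with the vibrational energy counted in. The enthalpy column has a barrier in enthalpy above the separated molecules at ωB97M-V/def2-TZVP//B3LYP-D3(BJ)/def2-SVP in the gas phase that comes to 16.3 kcal/mol. Going from electronic energy to enthalpy at B3LYP-D3(BJ)/def2-SVP in the gas phase moves the barrier, counted from the separated molecules, by 0.0 kcal/mol, which counts as about the same.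

Free energy is the kind a synthetic chemist tends to reach for. Here the step shows a barrier in free energy (harmonic, 1 atm) above the separated molecules at ωB97M-V/def2-TZVP//B3LYP-D3(BJ)/def2-SVP in the gas phase that comes to 28.3 kcal/mol. Going from electronic energy to free energy (harmonic, 1 atm) at B3LYP-D3(BJ)/def2-SVP in the gas phase raises the barrier, counted from the separated molecules, by 12.0 kcal/mol.

The treatment of the low modes is the next choice. That version has a barrier in free energy (low modes after Grimme, 1 atm) above the separated molecules at ωB97M-V/def2-TZVP//B3LYP-D3(BJ)/def2-SVP in the gas phase that comes to 28.7 kcal/mol. Going from electronic energy to free energy (low modes after Grimme, 1 atm) at B3LYP-D3(BJ)/def2-SVP in the gas phase raises the barrier, counted from the separated molecules, by 12.4 kcal/mol.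

The standard state is the last choice. The harmonic treatment then has a barrier in free energy (harmonic, 1 M) above the separated molecules at ωB97M-V/def2-TZVP//B3LYP-D3(BJ)/def2-SVP in the gas phase that comes to 26.4 kcal/mol. The low-mode treatment comes with a barrier in free energy (low modes after Grimme, 1 M) above the separated molecules at ωB97M-V/def2-TZVP//B3LYP-D3(BJ)/def2-SVP in the gas phase that comes to 26.8 kcal/mol. Going from electronic energy to free energy (low modes after Grimme, 1 M) at B3LYP-D3(BJ)/def2-SVP in the gas phase raises the barrier, counted from the separated molecules, by 10.5 kcal/mol.

That leaves where the step leads. The path has a -45.3 kcal/mol reaction energy in electronic energy between the minima at the two ends of the path at ωB97M-V/def2-TZVP//B3LYP-D3(BJ)/def2-SVP in the gas phase. The geometry level has a -47.8 kcal/mol reaction energy in electronic energy between the minima at the two ends of the path at B3LYP-D3(BJ)/def2-SVP in the gas phase. The two sides have a -51.2 kcal/mol reaction energy in electronic energy between the separate, relaxed molecules of the two sides at ωB97M-V/def2-TZVP//B3LYP-D3(BJ)/def2-SVP in the gas phase. The blind forecast of -47.0 kcal/mol for the reaction energy in electronic energy between the separate, relaxed molecules of the two sides at ωB97M-V/def2-TZVP//B3LYP-D3(BJ)/def2-SVP in the gas phase was 4.2 kcal/mol too high.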